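`CC[C:7](=[O:4])/[C:6](CC#N)=[C:3](/C)[O:1][SiH3:9]>>CC/[C:7]([O:4][SiH3:9])=[C:6](\CC#N)[C:3](C)=[O:1]`

`CC[C:7](=[O:4])/[C:6](c1cccnc1)=[C:3](/C)[O:1][SiH3:9]>>CC/[C:7]([O:4][SiH3:9])=[C:6](\c1cccnc1)[C:3](C)=[O:1]`

The two reactions drawn here belong to one class: read from left to right, each is a 1,5-shift of a silyl group between the two oxygens of a silyl enol ether of a 1,3-dicarbonyl compound.

Same in both reactions: everything around the reacting atoms. Each reactant is a silyl enol ether with a ketone next door. O1 carries the silyl group through Si9 and sits on C3, which also bears a methyl group and is drawn double to C6. C6 is bonded to C7, the ketone carbon, which holds O4 as its carbonyl oxygen and an ethyl group.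

Bond changes, same for both: O4-Si9 forms and O1-Si9 breaks. In the drawing, C7-C6 rises to a double bond, C3-O1 rises to a double bond, O4-C7 drops to a single bond and C6-C3 drops to a single bond.

The one changed group stands on C6. In the cyanomethyl member that is a methylene carrying a cyano group; in the 3-pyridyl member it is a pyridine ring, six ring atoms with one nitrogen, joined to C6 through the ring carbon at its three-position. C6 is the middle atom of the chain O1, C3, C6, C7, O4, so the group sits on an atom whose two carbon-carbon bonds are redrawn, two bonds away from each oxygen.

Each product is the isomeric silyl enol ether: Si9 on O4, C7 carrying the ethyl group and drawn double to C6, and C3 a ketone carbon with O1 as its oxygen.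

A barrier means, for both members, the height above the reactant at its lowest located minimum; the geometries come from B3LYP-D3(BJ)/def2-SVP for both levels; the barriers are given in electronic energy, in the gas phase; a gap is called only where it is larger than 1.0 kcal/mol. The barriers at B3LYP/def2-SVP are 2.9 kcal/mol for the cyanomethyl member and 5.3 kcal/mol for the 3-pyridyl member; between the two lies a gap of 2.4 kcal/mol, the cyanomethyl member being the lower. At B3LYP-D3(BJ)/def2-SVP the barrier is 2.7 kcal/mol for the cyanomethyl member and 4.8 kcal/mol for the 3-pyridyl member: the two lie 2.1 kcal/mol apart, and the cyanomethyl member has the lower barrier. The cyanomethyl member's barrier moves by -0.2 kcal/mol from B3LYP/def2-SVP to B3LYP-D3(BJ)/def2-SVP, the 3-pyridyl member's by -0.5 kcal/mol: the gap (the 3-pyridyl member's barrier less the cyanomethyl member's) goes from +2.4 kcal/mol to +2.1 kcal/mol and so moves by 0.3 kcal/mol. Taking the counted pairs of the class together, 42 pairs of 51 reactions, the median size of a barrier's move is 0.3 kcal/mol, that of a gap's move 0.3 kcal/mol; 0.6 kcal/mol or less is the move of eight gaps in ten; 15 of the pairs have a gap that is called at B3LYP/def2-SVP: at B3LYP-D3(BJ)/def2-SVP the order is kept in 13 of these, turned round in none and too close to call in 2; this pair is among those counted. If a further pair of this class is in question, carry the gap over from B3LYP/def2-SVP to B3LYP-D3(BJ)/def2-SVP unchanged and allow 0.6 kcal/mol, which covers eight cases of ten; a barrier by itself moves by 0.3 kcal/mol in the median, no further than a gap (0.3 kcal/mol); what is counted is what the change of level does to a pair's gap, not the error of either level. Worked on this pair: a move of 0.3 kcal/mol, within the allowance of 0.6 kcal/mol; the pair's order holds: the cyanomethyl member has the lower barrier at B3LYP/def2-SVP and at B3LYP-D3(BJ)/def2-SVP.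

How often such an estimate holds was counted on some computed cases of the class; for further cases it may hold less often.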